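`[CH2:8]=[N+:1]=[N-:3].CC(=O)C1=CC(=O)[CH:5]=[CH:2]C1=O`

I start with the ring. Five atoms hold every change: C8, N1, N3, C2, C5. At the saddle point the reacting atoms form a ring of five atoms, and I walk round it once to see what each link does.

The three-atom partner is `[CH2:8]=[N+:1]=[N-:3]`. Its methylene end is C8, the middle nitrogen is N1 with the formal positive charge, the terminal nitrogen is N3 with the formal negative charge. The other partner is `CC(=O)C1=CC(=O)[CH:5]=[CH:2]C1=O`. It is a six-membered ring with two ring carbonyl groups and an acetyl group. C5 and C2 are the two ring carbons of the double bond that carries only hydrogens. The acetyl group stands on the other double bond, which is left as it is.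

Now the bonds. C8-C5 forms. N3-C2 forms. That makes two new bonds. C8-N1 drops to a single bond. C5-C2 drops to a single bond. The product is `CC(=O)C1=CC(=O)[C@@H:5]2[CH2:8][N:1]=[N:3][C@@H:2]2C1=O`, with N1 and N3 still drawn as a double bond and both formal charges gone. C5 and C2 become stereocentres at the junction of the two rings.

Good. The step is clear to me from the drawing. What is open is the height of the saddle point. I need a convention before any energy: the level is B3LYP-D3(BJ)/def2-SVP in the gas phase and the energies are given in electronic energy, unless something else is named; a barrier is counted from the separated molecules. The saddle point and the minima on both sides were optimised at that level. Each other level is a single point on those structures.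

My questions are plain. What does each change of level do to the barrier? Which way, and by how much?

I take the levels by name, starting with the one nearest in name to the geometry's own. Here going from B3LYP-D3(BJ)/def2-SVP to B3LYP/6-31G(d)//B3LYP-D3(BJ)/def2-SVP, in electronic energy in the gas phase, raises the barrier, counted from the separated molecules, by 5.7 kcal/mol. Next, going from B3LYP-D3(BJ)/def2-SVP to ωB97X-D/6-311+G(d,p)//B3LYP-D3(BJ)/def2-SVP, in electronic energy in the gas phase, raises the barrier, counted from the separated molecules, by 2.5 kcal/mol. Then the other basis set: going from B3LYP-D3(BJ)/def2-SVP to ωB97X-D/def2-TZVP//B3LYP-D3(BJ)/def2-SVP, in electronic energy in the gas phase, raises the barrier, counted from the separated molecules, by 4.9 kcal/mol. One level remains, and going from B3LYP-D3(BJ)/def2-SVP to ωB97M-V/def2-TZVP//B3LYP-D3(BJ)/def2-SVP, in electronic energy in the gas phase, raises the barrier, counted from the separated molecules, by 3.2 kcal/mol.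

Now the heights themselves, in the same order. At the geometry's own level the calculation finds a 4.9 kcal/mol barrier in electronic energy above the separated molecules at B3LYP-D3(BJ)/def2-SVP in the gas phase. The next single point yields a 10.6 kcal/mol barrier in electronic energy above the separated molecules at B3LYP/6-31G(d)//B3LYP-D3(BJ)/def2-SVP in the gas phase. After it I note a 7.4 kcal/mol barrier in electronic energy above the separated molecules at ωB97X-D/6-311+G(d,p)//B3LYP-D3(BJ)/def2-SVP in the gas phase. The same saddle point then has a 9.8 kcal/mol barrier in electronic energy above the separated molecules at ωB97X-D/def2-TZVP//B3LYP-D3(BJ)/def2-SVP in the gas phase. The remaining entry is an 8.0 kcal/mol barrier in electronic energy above the separated molecules at ωB97M-V/def2-TZVP//B3LYP-D3(BJ)/def2-SVP in the gas phase.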